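In `c1ccc([C:7]#[N+:3][CH2-:6])cc1.C1COC([C:5]#[CH:1])O1>>c1ccc([C:7]2=[N:3][CH2:6][C:5](C3OCCO3)=[CH:1]2)cc1`, a phenyl group sits on C7 of the one molecule, and a dioxolane ring sits on C5 of the other, attached through the ring carbon that lies between its two oxygens. As drawn, from left to right, this step is a 1,3-dipolar cycloaddition of a nitrile ylide to an alkyne. The ylide `[CH2-:6][N+:3]#[C:7]c1ccccc1` is a chain of three heavy atoms, C7, N3 and C6: C7 carries the phenyl group and is triply bonded to N3, N3 carries the formal positive charge, and C6 is a methylene end with the formal negative charge. The alkyne `[CH:1]#[C:5]C1OCCO1` has a triple bond between C1 and C5; C1 is the terminal carbon and bears one hydrogen, and C5 bears the dioxolane ring. Two bonds form, each joining an end of the ylide to an end of the alkyne. C7-C1 forms between the carbon with the phenyl group and the terminal alkyne carbon. C6-C5 forms between the methylene end and the carbon with the dioxolane ring. The product `[CH:1]1=[C:5](C2OCCO2)[CH2:6][N:3]=[C:7]1c1ccccc1` has no formal charges and contains a new five-membered ring of C7, N3, C6, C5 and C1. In this ring, C7 is doubly bonded to N3, C6 is a methylene group between N3 and C5, and C1-C5 is a double bond. The geometries come from B3LYP-D3(BJ)/def2-SVP; the barriers, electronic energies in the gas phase, count from the complex of the two partners. At M06-2X/def2-TZVP this step's barrier is 11.8 kcal/mol, at ωB97M-V/def2-TZVP 12.1 kcal/mol: a move by +0.3 kcal/mol. Among the 42 steps of its class computed alike the median move is -0.2 kcal/mol; between -0.5 kcal/mol and +0.3 kcal/mol lie eight of ten: this step lies at the upper edge of that span. The class's median move is small, -0.2 kcal/mol, so it is the allowance that counts; the barrier at ωB97M-V/def2-TZVP of a next step computed alike is estimated by its barrier at M06-2X/def2-TZVP with the class's median added, give or take 0.5 kcal/mol: it held in eight of ten or more of these steps. This step's own barriers, 11.8 kcal/mol at M06-2X/def2-TZVP and 12.1 kcal/mol at ωB97M-V/def2-TZVP, differ by 0.3 kcal/mol; the sum with the median, 11.6 kcal/mol, is 0.5 kcal/mol off, within the allowance; here the barrier at M06-2X/def2-TZVP taken as it is lies nearer than the sum. The 42 steps counted include this step.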